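`CS[C:3]([O:2][CH2:9][C:6](c1ccccn1)=[CH2:7])=[S:1]>>CS[C:3](=[O:2])[S:1][CH2:7][C:6](c1ccccn1)=[CH2:9]`

`COC[C:6](=[CH2:7])[CH2:9][O:2][C:3](SC)=[S:1]>>COC[C:6]([CH2:7][S:1][C:3](SC)=[O:2])=[CH2:9]`

The two reactions shown share their class: either one, taken from left to right as drawn, is a [3,3] rearrangement of an O-allylic thiono compound to the S-allylic thiolo compound, drawn as one step.

Both reactions share one frame: a carbon C3 that carries a methylsulfanyl group, with S1 and O2 also on it, and an allyl unit of C9, C6 and C7. On the left-hand side of each stands the thiono compound: S1 is the terminal atom on C3, O2 links C3 to C9, and C7 is the methylene end of the alkene. On the right-hand side stands the thiolo compound: O2 is the terminal atom on C3, S1 links C3 to C7, and C9 is the methylene end. For both members S1-C7 forms and O2-C9 breaks. Between the same two drawings, C3-O2 rises to a double bond, S1-C3 drops to a single bond, C9-C6 rises to a double bond and C6-C7 drops to a single bond. The one group changed is the group on C6. In the 2-pyridyl member it is a pyridine ring, joined to C6 through the ring carbon next to the ring nitrogen. In the methoxymethyl member it is a methylene carbon that bears a methoxy oxygen. C6 is the middle atom of the allyl unit, bonded to both C7 and C9, and on both sides of each reaction the group stands on this atom, one whose bonds change.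

Which member has the lower, that is the more negative, reaction energy is said only for differences above 1.0 kcal/mol; neither kind of energy has structures of its own: structures and harmonic frequencies are those of B3LYP-D3(BJ)/def2-SVP; the reaction energies compared come from the single level B3LYP-D3(BJ)/def2-SVP, for the gas phase; a reaction energy is, for both members, the difference between the reactant and the product, each at its lowest located minimum, left-hand side subtracted from right-hand side; each free energy is that of ideal gases at 1 atm and 298.15 K.

The reaction energies in electronic energy are -14.1 kcal/mol (the 2-pyridyl member) and -12.9 kcal/mol (the methoxymethyl member); the 2-pyridyl member's reaction energy is the lower of the two, by 1.2 kcal/mol.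

The 2-pyridyl member's reaction energy in free energy amounts to -16.3 kcal/mol, the methoxymethyl member's to -16.0 kcal/mol; with a difference of 0.3 kcal/mol no lower member is named.

Subtracting the 2-pyridyl member's reaction energy from the methoxymethyl member's gives the energy of a formal exchange: the methoxymethyl member's reaction forwards, the 2-pyridyl member's backwards.

Between electronic energy and free energy the shifts in reaction energy are -2.2 kcal/mol for the 2-pyridyl member, -3.1 kcal/mol for the methoxymethyl member; the difference was +1.2 kcal/mol and becomes +0.3 kcal/mol: a change of 0.9 kcal/mol.

For this class the count runs over 143 pairs, which draw on 121 reactions: this change of the kind of energy shifts a reaction energy by 0.8 kcal/mol and the difference within a pair by 0.5 kcal/mol, median sizes; in eight pairs out of ten the difference changes by at most 1.2 kcal/mol; a lower member is named in electronic energy in 64 pairs; in free energy that member stays lower in 47, gives way in 1, and the call is too close in 16; that count includes this pair.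

On a further pair from this class, carry the difference in electronic energy over unchanged; eight times out of ten the difference in free energy lies within 1.2 kcal/mol of that; the lower member stays the lower in 47 of 64 pairs that can be ranked; one reaction energy alone shifts by 0.8 kcal/mol in the median, more than the 0.5 kcal/mol of a difference but short of double; the 1.2 kcal/mol reflects how the differences scatter, not how accurate the harmonic treatment is.

This pair's own difference changes by 0.9 kcal/mol between the two settings, within the rule's 1.2 kcal/mol; the ranking that can be given in electronic energy, with the 2-pyridyl member lower, is too close to call in free energy.

How often such an estimate holds was counted on some computed cases of the class; for further cases it may hold less often.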